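`c1ccc([C:3]#[N+:8][S-:5])cc1.c1ccc(C[C:1]#[CH:9])nc1>>c1ccc(-[c:3]2[n:8][s:5][cH:9][c:1]2Cc2ccccn2)cc1`

`c1ccc([C:3]#[N+:8][S-:5])cc1.COC(=O)CC[C:1]#[CH:9]>>COC(=O)CC[c:1]1[c:3](-c2ccccc2)[n:8][s:5][cH:9]1`

The two reactions drawn here belong to one class: read from left to right, each is a 1,3-dipolar cycloaddition of a nitrile sulfide to an alkyne.

Same in both: the nitrile sulfide, benzonitrile sulfide. Its reacting chain is C3, N8 and S5, with a phenyl ring on C3, a formal positive charge on N8 and a formal negative charge on S5. Same too: the reacting end of the partner. Each partner is a terminal alkyne, with C9 carrying the hydrogen and C1 carrying a methylene carbon.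

Two bonds form, C3-C1 and S5-C9, and no bond breaks as drawn. C3-N8 is drawn as a triple bond in the nitrile sulfide and as a ring bond in the product. C1-C9 is drawn as a triple bond in the alkyne and as a ring bond in the product. The new ring has five members, C3, N8, S5, C9 and C1, and it is an isothiazole. The phenyl ring stays on C3, the hydrogen on C9 and the methylene carbon on C1.

The one change sits on that methylene carbon. In the 2-pyridyl member it carries a pyridine ring, joined through the ring carbon next to the ring nitrogen. In the (methoxycarbonyl)methyl member it carries a second methylene carbon that ends in a methyl ester. Either way the changed group is one atom removed from C1, further off than the atoms that gain a bond and their direct neighbours. The 2-pyridyl member's product is the isothiazole with a pyridylmethyl group on C1. The (methoxycarbonyl)methyl member's product is the isothiazole with a two-carbon chain on C1, ending in the methyl ester.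

The barriers are given in electronic energy, in the gas phase; either member's barrier starts from the separated molecules; at 1.0 kcal/mol or less a gap counts as too close to call; each structure is the one optimised at B3LYP-D3(BJ)/def2-SVP, whatever the level of its energy.

At M06-2X/def2-TZVP, the 2-pyridyl member has a barrier of 12.0 kcal/mol and the (methoxycarbonyl)methyl member one of 14.0 kcal/mol; the 2-pyridyl member's is the lower by 2.0 kcal/mol.

The 2-pyridyl member comes to a barrier of 9.4 kcal/mol at ωB97M-V/def2-TZVP, the (methoxycarbonyl)methyl member to one of 11.5 kcal/mol, a gap of 2.1 kcal/mol with the 2-pyridyl member as the lower.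

The barriers move by -2.6 kcal/mol for the 2-pyridyl member and by -2.5 kcal/mol for the (methoxycarbonyl)methyl member between M06-2X/def2-TZVP and ωB97M-V/def2-TZVP; the (methoxycarbonyl)methyl member's barrier less the 2-pyridyl member's makes a gap of +2.0 kcal/mol before the change and of +2.1 kcal/mol after, a move of 0.1 kcal/mol.

Over 394 counted pairs, made of 307 reactions of this class, a barrier's move has a median size of 1.9 kcal/mol, a gap's move one of 0.1 kcal/mol, and eight of ten gaps move by no more than 0.4 kcal/mol; of the 146 pairs whose gap is called at M06-2X/def2-TZVP, the order at ωB97M-V/def2-TZVP is the same in 120, the reverse in none and too close to call in 26; this pair is among those counted.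

With a further pair of the class in view, take the gap at M06-2X/def2-TZVP as the estimate of the gap at ωB97M-V/def2-TZVP, usually to within 0.4 kcal/mol; against a gap's 0.1 kcal/mol, a barrier's own median move is 1.9 kcal/mol: twice as much or more; these numbers are on the change of level alone, not on how true either level is.

This pair's gap moves by 0.1 kcal/mol, within the allowance of 0.4 kcal/mol; the order of the two holds, with the 2-pyridyl member the lower at M06-2X/def2-TZVP as at ωB97M-V/def2-TZVP.

How often such an estimate holds was counted on some computed cases of the class; for further cases it may hold less often.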